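An ethynyl group and a vinyl group share one nitrogen, with an oxygen as a further neighbour: `C#[C:3][N@H+:6](C=C)[O-:2]>>C#[C:3][O:2][NH:6]C=C`. The steps classed with this one are steps that start from one molecule, taken from a public data set and computed anew; they share one pattern of bonds with it: a carbon-oxygen bond forms and a carbon-nitrogen bond breaks. In the steps of one class the same bonds change and the same ones share an atom; the members have at most 10 non-hydrogen atoms. N6 carries four substituents in the reactant: the vinyl group, the ethynyl group through C3, O2 and one hydrogen, and it bears the formal positive charge. O2 is bonded to N6 alone and bears the formal negative charge, which leaves the reactant neutral overall, with the two charges on neighbouring atoms. C3 is the inner carbon of the ethynyl group; its triple bond runs to the terminal carbon, which holds a hydrogen. The vinyl group is attached to N6 through its substituted carbon, and its other end is a methylene. Reactant and product are isomers with six non-hydrogen atoms each. In the step, the N6-C3 bond breaks and the O2-C3 bond forms. What is new in the product is an open chain in which O2 bridges C3 and N6, with both O2 and N6 free of formal charge. In this class one molecule passes through the saddle point; level, geometries and harmonic frequencies: B3LYP-D3(BJ)/def2-SVP, gas phase; both barriers count from the minimum at the reactant end of the path. At absolute zero the vibrations still hold energy, the zero-point energy; its change up to the saddle point corrects the electronic barrier. This step has an electronic barrier of 20.3 kcal/mol; with zero-point energy it stands at 19.5 kcal/mol: a correction of -0.8 kcal/mol. Counted over 137 of the class's steps, the correction has a median of -2.1 kcal/mol; the middle four fifths reach from -2.7 kcal/mol to -0.9 kcal/mol; the step told here lies over that range. On a further step of the class take 2.1 kcal/mol off the electronic barrier and keep a margin of 1.2 kcal/mol: that held in at least four of five counted steps. The rule's answer for this step is 18.2 kcal/mol, the calculated barrier 19.5 kcal/mol; they part by 1.3 kcal/mol: outside the margin.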